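A: Start with the bonds. In `C[O:1][C:4](=O)[C:5](C)(C)[C:3]#N` the methoxy oxygen O1 is attached to the ester carbon C4, and the cyano carbon C3 is attached to the quaternary carbon C5. To reach `C[C:5](C)=[C:4]=O` and `C[O:1][C:3]#N`, O1-C3 forms, while C5-C3 breaks and C4-O1 breaks.

B: And C5-C4 stays in place between them. It is drawn single in the ester and double in the ketene, so C5-C4 rises to a double bond.

A: Yes. The four reacting atoms O1, C4, C5 and C3 make a ring of four atoms at the transition state. In effect the methoxy oxygen and the cyano carbon leave their old partners and pair with each other across the bond that joins C4 and C5.

B: Then the open questions are plain. Where on the path does the transition state lie? How high is it? Do the bonds change all at once or in a sequence?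

A: We need conventions to talk about any of that. On energies, energies are given in electronic energy at B3LYP-D3(BJ)/def2-SVP in the gas phase, unless something else is named, and a barrier is counted from the minimum at the reactant end of the path. On bonding, the bond orders are of Wiberg's kind, in the IAO basis and the charges are IAO charges.

B: Good. Take me to the top of the path, and look at all three forming or breaking bonds of the ring there: how close has the oxygen come to the cyano carbon, and what is left of its old attachment?

A: 47% into the stretch of the path in which the bonds change, the electronic energy at B3LYP-D3(BJ)/def2-SVP in the gas phase stands at 81.4 kcal/mol above the minimum at the reactant end of the path; O1-C3 is 1.51 Å long (bond order 0.71), C5-C3 is 1.59 Å long (0.78), C4-O1 is 1.99 Å long (0.30).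

B: Is that point the saddle itself?

A: It is: the transition state lies at 47% of the stretch of the path in which the bonds change.

B: So what does the climb cost?

A: The geometry level returns a barrier of 81.4 kcal/mol in electronic energy above the minimum at the reactant end of the path at B3LYP-D3(BJ)/def2-SVP in the gas phase. A single-point energy on the same geometry comes out as a barrier of 84.8 kcal/mol in electronic energy above the minimum at the reactant end of the path at ωB97M-V/def2-TZVP//B3LYP-D3(BJ)/def2-SVP in the gas phase.

B: Now the sequence. The cyano carbon has to let go of the quaternary carbon and take up the oxygen. How do these two events stand to each other?

A: In the calculation, along the path C5-C3 lags behind O1-C3.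

B: And the ester bond of the oxygen against that same carbon-carbon bond?

A: There, along the path C4-O1 changes before C5-C3.

B: Does the path show any stop between these events?

A: As computed, the path runs in one stage.

B: Then go to the product end. What I want to see is how the two fragments stand to each other, and where the energy is once the ketene and the methyl cyanate are nearly apart.

A: Look again at the same three bonds: 99% into the stretch of the path in which the bonds change, the electronic energy at B3LYP-D3(BJ)/def2-SVP in the gas phase stands at 61.2 kcal/mol above the minimum at the reactant end of the path; O1-C3 is 1.30 Å long (bond order 1.13), C5-C3 is 2.33 Å long (0.11), C4-O1 is 2.54 Å long (0.01).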